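`FC(F)(F)[C:4](=[O:3])[O:6][CH2:7][CH:1]1CCCC1`

Which of the bonds H1-O3, H1-C1 and C7-O6 have to be made, and which have to be broken, in `FC(F)(F)[C:4](=[O:3])[O:6][CH2:7][CH:1]1CCCC1>>FC(F)(F)[C:4]([OH:3])=[O:6].C1CC[C:1](=[CH2:7])C1`?

As drawn, from left to right, this step is an ester pyrolysis (syn elimination of an acid from a carboxylic or carbonic ester).

What are the molecules on the two sides? On the left stands one molecule, the ester `O=C(OCC1CCCC1)C(F)(F)F`, cyclopentylmethyl trifluoroacetate. On the right stand two: the acid `O=C(O)C(F)(F)F`, trifluoroacetic acid, and the alkene `C=C1CCCC1`, methylenecyclopentane.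

Which bonds are new on the product side, and which are gone? H1 passes from C1 to O3, the carbonyl oxygen of the ester: H1-O3 forms and H1-C1 breaks. C7-O6 breaks as well, and this parts the carbon skeleton from the acid. C1-C7 rises to a double bond. O6-C4 rises to a double bond, and C4-O3 drops to a single bond: O3 is the hydroxyl oxygen of the acid, and O6 its carbonyl oxygen. At the transition state the reacting atoms form a ring of six atoms: H1, O3, C4, O6, C7 and C1.

What sits at the reacting atoms? C4 bears the trifluoromethyl group. C7 is a methylene carbon, bonded to C1 and O6 in the ester. C1 is a member of a five-membered carbon ring and bears H1 in the ester.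

Each reaction energy is taken between the separate, relaxed molecules of the two sides; the two levels differ in how the energy is computed, not in the structures: the geometries are those of B3LYP-D3(BJ)/def2-SVP; all energies are electronic energies in the gas phase.

This step's reaction energy reads 19.5 kcal/mol at B3LYP-D3(BJ)/def2-SVP and 14.5 kcal/mol at B3LYP-D3(BJ)/def2-TZVP: the reaction energy shifts by -5.0 kcal/mol.

Among the 220 steps counted for this class, the median shift is -5.3 kcal/mol and eight of ten fall between -6.3 kcal/mol and -4.7 kcal/mol; this step is among those counted and lies inside that span.

With a further step of this class in hand, take 5.3 kcal/mol off the value at B3LYP-D3(BJ)/def2-SVP, and the result estimates that step's reaction energy at B3LYP-D3(BJ)/def2-TZVP, allowing 1.0 kcal/mol, as far as that span reaches from the median; the margin is on the shift between the two levels alone, not on how accurate either level is.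

Applied to this step, the rule turns 19.5 kcal/mol into 14.2 kcal/mol (less 5.3 kcal/mol); the calculation at B3LYP-D3(BJ)/def2-TZVP has 14.5 kcal/mol; the two values lie 0.3 kcal/mol apart, inside the margin.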